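`COC[CH2:1][OH:7].Clc1cccc([N:5]=[CH2:8])c1>>COC[CH:1]=[O:7].Clc1cccc([NH:5][CH3:8])c1`

`COC[CH2:1][OH:7].C1CC([N:5]=[CH2:8])C1>>COC[CH:1]=[O:7].C1CC([NH:5][CH3:8])C1`

As drawn, from left to right, either reaction is an uncatalysed transfer of two hydrogens from an alcohol to an imine.

Same in the 3-chlorophenyl member and the cyclobutyl member: the alcohol and every bond change. The alcohol is a methoxy ether of ethylene glycol. Its C1 carries H1 and is bonded to O7, which carries H7; the methoxy group hangs off C1 through one methylene and stays untouched. The partner is an imine with a methylene end, C8, double-bonded to N5. Two bonds form, H1-C8 and H7-N5. Two break, H1-C1 and O7-H7. H1 passes from carbon to carbon, H7 from oxygen to nitrogen. C1-O7 rises to a double bond and C8-N5 drops to a single bond.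

One group differs, the substituent on the imine nitrogen. The 3-chlorophenyl member has a benzene ring with its chlorine meta to the ring carbon that carries the nitrogen. The cyclobutyl member has a saturated ring of four carbons, attached through one of them. Either group is bonded directly to N5, an atom that gains a bond to the former H7, and it sits next to C8's nitrogen partner only through that one bond.

Products: the aldehyde methoxyacetaldehyde, with C1 as its carbonyl carbon, and a secondary amine that keeps the varied group on N5, with the former H7 on N5 and a methyl group made of C8 and the former H1.

The barriers are given at B3LYP-D3(BJ)/def2-SVP, in the gas phase, all of them; which barrier is the lower is said only for gaps over 1.0 kcal/mol; both kinds of energy are computed on one set of geometries, optimised at B3LYP-D3(BJ)/def2-SVP, with the harmonic frequencies from there; a barrier means, for both members, the height above the separated molecules; the free energies are for 298.15 K, each molecule taken as an ideal gas at 1 atm; two freely moving molecules have become one body at the saddle point, which trades translation and rotation for vibration, and the free energy counts this trade where the electronic energy does not.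

In electronic energy, the 3-chlorophenyl member has a barrier of 17.5 kcal/mol and the cyclobutyl member one of 18.8 kcal/mol; between the two lies a gap of 1.3 kcal/mol, the 3-chlorophenyl member being the lower.

For the 3-chlorophenyl member the barrier in free energy is 27.2 kcal/mol, for the cyclobutyl member it is 29.0 kcal/mol, a gap of 1.8 kcal/mol with the 3-chlorophenyl member as the lower.

With the change of the kind of energy the 3-chlorophenyl member's barrier moves by +9.7 kcal/mol and the cyclobutyl member's by +10.2 kcal/mol; the cyclobutyl member's barrier less the 3-chlorophenyl member's makes a gap of +1.3 kcal/mol before the change and of +1.8 kcal/mol after, a move of 0.5 kcal/mol.

Taking the counted pairs of the class together, 192 pairs of 189 reactions, the median size of a barrier's move is 10.4 kcal/mol, that of a gap's move 0.4 kcal/mol; 1.0 kcal/mol or less is the move of eight gaps in ten; the order that is called in electronic energy, in 103 pairs, stands in free energy in 88, is turned round in none and is too close to call in 15; this pair is one of those counted.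

Where a further pair of the class comes in, take the gap in electronic energy as the estimate of the gap in free energy, usually to within 1.0 kcal/mol; against a gap's 0.4 kcal/mol, a barrier's own median move is 10.4 kcal/mol: twice as much or more; these numbers leave aside how near the harmonic treatment comes to the truth.

For this pair the gap's move is 0.5 kcal/mol: within the 1.0 kcal/mol that covers eight cases of ten; and the order stands: the lower barrier is the 3-chlorophenyl member's in electronic energy and in free energy.

How often such an estimate holds was counted on some computed cases of the class; for further cases it may hold less often.

With the geometries unchanged, a better level, ωB97M-V/def2-TZVP, gives electronic barriers of 28.8 kcal/mol for the 3-chlorophenyl member and 30.3 kcal/mol for the cyclobutyl member.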